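`C[C:6]#[C:9]C.Fc1c(F)c(F)c([S:7][OH:5])c(F)c1F>>C/[CH:6]=[C:9](\C)[S@:7](c1c(F)c(F)c(F)c(F)c1F)=[O:5]`

`C[C:6]#[C:9]C.COc1cccc([S:7][OH:5])c1>>COc1cccc([S@:7](/[C:9](C)=[CH:6]/C)=[O:5])c1`

The two reactions drawn here belong to one class: read from left to right, each is a syn addition of a sulfenic acid to an alkyne over five centres, giving the vinyl sulfoxide.

The single change between the two structures is the aryl group bonded directly to S7: a pentafluorophenyl ring in the pentafluorophenyl member, a 3-methoxyphenyl ring in the 3-methoxyphenyl member. The varied group therefore sits on a reacting atom, one that gains a bond. In the pentafluorophenyl member, each of the five ring carbons that do not bear S7 carries a fluorine atom. In the 3-methoxyphenyl member, the ring bears one substituent besides S7, a methoxy group meta to it, and four ring hydrogens.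

The alkyne is the same in both members: the triply bonded carbons C6 and C9 each carry a methyl group. The other molecule in each member is a sulfenic acid, with S7 bonded to the aryl ring and to O5, and O5 bonded to H5.

The bond changes are the same for both members. The O5-H5 bond breaks, the C6-H5 bond forms and the C9-S7 bond forms. C6-C9 is drawn as a triple bond in the alkyne and as a double bond in the products, and S7-O5 as a single bond in the sulfenic acids and as a double bond in the products. In each product, a vinyl sulfoxide, S7 bears O5, the aryl ring and C9; C9 also bears a methyl group, and C6 bears a methyl group and the former H5.

The kind of energy and the medium stay the same throughout: electronic energy, in the gas phase; both levels are asked on one set of geometries, optimised at B3LYP-D3(BJ)/def2-SVP; the two barriers have one kind of zero: the separated molecules; a gap is called only where it is larger than 1.0 kcal/mol.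

The barriers at B3LYP/def2-SVP are 20.6 kcal/mol for the pentafluorophenyl member and 17.2 kcal/mol for the 3-methoxyphenyl member; between the two lies a gap of 3.4 kcal/mol, the 3-methoxyphenyl member being the lower.

The pentafluorophenyl member's barrier stands at 12.9 kcal/mol and the 3-methoxyphenyl member's at 9.5 kcal/mol at B3LYP-D3(BJ)/def2-SVP, a gap of 3.4 kcal/mol with the 3-methoxyphenyl member as the lower.

From B3LYP/def2-SVP to B3LYP-D3(BJ)/def2-SVP the pentafluorophenyl member's barrier moves by -7.7 kcal/mol and the 3-methoxyphenyl member's by -7.7 kcal/mol; the gap, the 3-methoxyphenyl member's barrier less the pentafluorophenyl member's, stays at -3.4 kcal/mol: no move, to the tenth.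

With 212 pairs of 169 reactions of this class counted, barriers move by 6.9 kcal/mol in the median, gaps by 0.5 kcal/mol, each taken without its sign; in eight of ten pairs the gap moves by 1.2 kcal/mol at most; the order that is called at B3LYP/def2-SVP, in 98 pairs, stands at B3LYP-D3(BJ)/def2-SVP in 79, is turned round in none and is too close to call in 19; this pair is one of those counted.

If a further pair of this class is in question, the estimate of the gap at B3LYP-D3(BJ)/def2-SVP is the gap at B3LYP/def2-SVP, to within 1.2 kcal/mol in eight cases of ten; the barriers themselves move at least twice as far: 6.9 kcal/mol in the median against 0.5 kcal/mol; these numbers are on the change of level alone, not on how true either level is.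

With 0.0 kcal/mol, the move of this pair's gap lies within the 1.2 kcal/mol that eight of ten keep; the 3-methoxyphenyl member has the lower barrier at B3LYP/def2-SVP and at B3LYP-D3(BJ)/def2-SVP alike: the order holds.

How often such an estimate holds was counted on some computed cases of the class; for further cases it may hold less often.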